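I start with the drawn reactant, `C[CH2:3][C@@H:2](C)[O:6][CH3:8]`. C2 carries a methyl group, a hydrogen and O6. C3 is bonded to C2 and carries a methyl group and H3. O6 links C2 to C8, and C8 is a methyl carbon with H8 on it. Now the products: `C/[CH:3]=[CH:2]/C`, `[H][H]` and `[CH2:8]=[O:6]`. One reactant, three products. I read off what has to change. H3 and H8 end up joined, so H3-H8 forms. That is the one new bond. C3-H3 breaks. C8-H8 breaks. C2-O6 breaks. That makes three bonds lost. C3-C2 rises to a double bond. O6-C8 rises to a double bond.

I walk around the atoms involved: H3, C3, C2, O6, C8, H8, and back to H3. At the saddle point these reacting atoms form a ring of six atoms.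

Now the geometries. The saddle point and the minima on both sides were optimised at B3LYP-D3(BJ)/def2-SVP, in gas phase. Every other level I use is a single point on those geometries.

Two questions are open. How high is this saddle point? How far does that number differ from level to level?

I fix my terms. Barriers are counted from the minimum at the reactant end of the path; unless something else is named they are given in electronic energy, in the gas phase, at B3LYP-D3(BJ)/def2-SVP.

I take the geometry's own level now. For this step the calculation has a barrier of 71.5 kcal/mol in electronic energy above the minimum at the reactant end of the path at B3LYP-D3(BJ)/def2-SVP in the gas phase. Next to it I write down a 43.1 kcal/mol reaction energy in electronic energy between the minima at the two ends of the path at B3LYP-D3(BJ)/def2-SVP in the gas phase.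

Which level next? I take the one that keeps the basis set of the geometry's own level. Here the step stands at a barrier of 72.3 kcal/mol in electronic energy above the minimum at the reactant end of the path at B3LYP/def2-SVP//B3LYP-D3(BJ)/def2-SVP in the gas phase. Beside it I note a 41.9 kcal/mol reaction energy in electronic energy between the minima at the two ends of the path at B3LYP/def2-SVP//B3LYP-D3(BJ)/def2-SVP in the gas phase. Going from B3LYP-D3(BJ)/def2-SVP to B3LYP/def2-SVP//B3LYP-D3(BJ)/def2-SVP, in electronic energy in the gas phase, moves the barrier, counted from the minimum at the reactant end of the path, by 0.7 kcal/mol, which counts as about the same.

One level remains, and its name differs from the geometry's own level in both parts. The computed step now stands at a barrier of 81.5 kcal/mol in electronic energy above the minimum at the reactant end of the path at M06-2X/def2-TZVP//B3LYP-D3(BJ)/def2-SVP in the gas phase. Beside it I note a 44.3 kcal/mol reaction energy in electronic energy between the minima at the two ends of the path at M06-2X/def2-TZVP//B3LYP-D3(BJ)/def2-SVP in the gas phase. Going from B3LYP-D3(BJ)/def2-SVP to M06-2X/def2-TZVP//B3LYP-D3(BJ)/def2-SVP, in electronic energy in the gas phase, raises the barrier, counted from the minimum at the reactant end of the path, by 10.0 kcal/mol.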